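Begin with what sits where in `FC(F)(F)/[CH:9]=[CH:7]/[CH:3]=[O:6].CCS[CH:4]=[CH2:5]>>CCS[C@H:4]1[O:6][CH:3]=[CH:7][C@@H:9](C(F)(F)F)[CH2:5]1`. On the left you have two molecules. In the first, a trifluoromethyl group sits on C9, C9 is double-bonded to C7, and C7 carries C3, the carbonyl carbon with its oxygen O6. In the second, an ethylthio group sits on C4 through its sulfur, and C4 is double-bonded to C5, a methylene end. The step drawn here, read from left to right, is a hetero-Diels-Alder reaction of a heterodiene with an alkene. Which bonds must change? Two bonds form, C9-C5 and O6-C4, and a ring of six atoms closes. C7-C3 rises to a double bond, while C9-C7, C3-O6 and C5-C4 each drop to a single bond.

What would a forecaster make of this, seeing only the structures? The forecaster reasoned that the trifluoromethyl group would make the oxygen-bearing partner electron poor. The forecaster thought that the sulfur lone pair would push electron density onto C5. C5 should then be the nucleophilic end and C9 the electrophilic end. The forecaster concluded that C9-C5 would form first, while O6 would only begin to reach toward C4. One transition state and no intermediate should lie on the way, so the path should run in one stage. The forecaster argued that a small orbital gap would keep the barrier down. Ring formation should release energy and the carbon-carbon bond should build up early, so the transition state should be early too.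

Now leave the drawing and turn to the calculation: the level is B3LYP-D3(BJ)/def2-SVP in the gas phase, the energies are given in electronic energy and a barrier is counted from the complex of the two partners, unless something else is named. For the bonds, charges are IAO charges and bond orders are Wiberg bond orders in the IAO basis. Walk along the path with your eye on C9-C5 and O6-C4. 24% into the stretch of the path in which the bonds change, the electronic energy at B3LYP-D3(BJ)/def2-SVP in the gas phase stands at 12.1 kcal/mol above the complex of the two partners; C9-C5 is 2.10 Å long (bond order 0.34), O6-C4 is 2.80 Å long (0.06).

Where does the transition state lie? The transition state lies at 34% of the stretch of the path in which the bonds change. The blind forecast that the transition state would be early holds: judged by how far the bond changes have come at the transition state, 34% on average (under 40% early, over 60% late), the transition state is early; the per cent of the stretch says where it lies on the way, which is another measure.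

How high is the climb? The calculation gives a barrier of 18.3 kcal/mol at ωB97M-V/def2-TZVP//B3LYP-D3(BJ)/def2-SVP in the gas phase, in electronic energy, above the complex of the two partners. On the path itself you meet a barrier of 14.1 kcal/mol at B3LYP-D3(BJ)/def2-SVP in the gas phase, in electronic energy, above the complex of the two partners. The blind forecast of 14.0 kcal/mol for the barrier in electronic energy above the complex of the two partners at B3LYP-D3(BJ)/def2-SVP in the gas phase lies 0.1 kcal/mol under the calculated value and counts as a hit.

Do C9-C5 and O6-C4 change together or one after the other? The blind forecast that C9-C5 would change before O6-C4 along the path holds: along the path O6-C4 lags behind C9-C5. On the form of the path, the forecast that the path would run in one stage holds: along the path the bonds change in one stage. Bond by bond, C9-C5 is half changed at 31% of the stretch of the path in which the bonds change, and O6-C4 is half changed at 75% of that stretch.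

Next, keep your eye on O6-C4. 75% into the stretch of the path in which the bonds change, the electronic energy at B3LYP-D3(BJ)/def2-SVP in the gas phase stands at 7.0 kcal/mol above the complex of the two partners; C9-C5 is 1.59 Å long (bond order 0.90), O6-C4 is 2.07 Å long (0.46). The path goes on beyond the point at 75% of that stretch: the energy there is still 33.1 kcal/mol above the minimum at the product end of the path. The step comes out with a reaction energy of -26.1 kcal/mol at B3LYP-D3(BJ)/def2-SVP in the gas phase, in electronic energy, between the minima at the two ends of the path.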